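`FC(F)(F)[C:3]([CH:2]=[C:6]=[O:10])=[O:8].Fc1ccc([C:4]#[CH:5])cc1>>Fc1ccc(-[c:4]2[c:6](=[O:10])[cH:2][c:3](C(F)(F)F)[o:8][cH:5]2)cc1`

`FC(F)(F)[C:3]([CH:2]=[C:6]=[O:10])=[O:8].Cl[C:4]#[CH:5]>>FC(F)(F)[c:3]1[cH:2][c:6](=[O:10])[c:4](Cl)[cH:5][o:8]1`

Read from left to right, both reactions drawn here are of one class: each is a [4+2] cycloaddition of an alpha-oxoketene with an alkyne to a 4H-pyran-4-one.

The single change between the two structures is the group on C4: the 4-fluorophenyl member carries a 4-fluorophenyl group there, the chloro member a chlorine atom. Everything else in the drawings is shared. Both reactions use the same alpha-oxoketene. In it, C6 bears O10 and is doubly bonded to C2; C2 bears one hydrogen and is singly bonded to C3; and C3 is a ketone carbon, with O8 as its carbonyl oxygen and a trifluoromethyl group as its other substituent. The four atoms O8, C3, C2 and C6 make up the chain that enters the ring. The second molecule is a terminal alkyne with the triple bond C5-C4: C5 bears a hydrogen and C4 bears the varied group. In both reactions two bonds form, O8-C5 and C6-C4, and no link between atoms is lost. O8-C3 drops to a single bond, C2-C6 drops to a single bond, C3-C2 rises to a double bond, and C5-C4 becomes a double bond. The varied group stands directly on a reacting atom: C4 gains the new bond to C6. Each product is a six-membered ring of O8, C3, C2, C6, C4 and C5, with O8 as the ring oxygen, O10 as a carbonyl oxygen on C6, the trifluoromethyl group on C3, and hydrogens on C2 and C5.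

The numbers compared are electronic energies in the gas phase; for either member a barrier is the height above the separated molecules; a gap is called only where it is larger than 1.0 kcal/mol; the geometries come from B3LYP-D3(BJ)/def2-SVP for both levels. The barriers at M06-2X/def2-TZVP are 25.1 kcal/mol for the 4-fluorophenyl member and 26.5 kcal/mol for the chloro member, a gap of 1.4 kcal/mol with the 4-fluorophenyl member as the lower. The 4-fluorophenyl member's barrier stands at 23.7 kcal/mol and the chloro member's at 25.0 kcal/mol at ωB97M-V/def2-TZVP: the two lie 1.3 kcal/mol apart, and the 4-fluorophenyl member has the lower barrier. Between M06-2X/def2-TZVP and ωB97M-V/def2-TZVP the two barriers move by -1.4 kcal/mol (the 4-fluorophenyl member) and -1.5 kcal/mol (the chloro member): the gap (the chloro member's barrier less the 4-fluorophenyl member's) goes from +1.4 kcal/mol to +1.3 kcal/mol and so moves by 0.1 kcal/mol. Taking the counted pairs of the class together, 333 pairs of 229 reactions, the median size of a barrier's move is 0.9 kcal/mol, that of a gap's move 0.3 kcal/mol; 0.5 kcal/mol or less is the move of eight gaps in ten; counted over the 231 pairs whose gap is called at M06-2X/def2-TZVP: the same order at ωB97M-V/def2-TZVP in 212, the other order in none, too close to call in 19; this pair is among those counted. As for a further pair of this class, what the gap is at M06-2X/def2-TZVP serves as the estimate at ωB97M-V/def2-TZVP, and eight of ten stay within 0.5 kcal/mol of that; a single barrier is another matter: its median move, 0.9 kcal/mol, is at least twice the gap's, 0.3 kcal/mol; none of these numbers says how accurate either level is. Here the gap moves by 0.1 kcal/mol, which is within the allowance of 0.5 kcal/mol; the 4-fluorophenyl member has the lower barrier at M06-2X/def2-TZVP and at ωB97M-V/def2-TZVP alike: the order holds.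

How often such an estimate holds was counted on some computed cases of the class; for further cases it may hold less often.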